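How close can somebody come to the barrier of this step by looking at the structures alone?

The forecaster could see the structures, the bonds that change and what was asked, and it could see no number from the calculation. Those structures are these: `C1N(CCC(C(=O)OCC)C1)Cc1c2[cH:3][cH:5][c:1](cc2oc(c1)=O)OCc1ccc(cc1)[N+]([O-])=O.[CH3:4]>>C(c1ccc(cc1)[N+](=O)[O-])O[C:1]1=Cc2c(c(cc(o2)=O)CN2CCC(CC2)C(=O)OCC)[CH:3][C@@H:5]1[CH3:4]`. The change drawn is an attack of a small carbon radical at a ring carbon of a six-membered aromatic ring.

Read the drawing atom by atom. C4 is the methyl carbon. C5 is a ring carbon with one hydrogen, bonded to C1 and C3. C1 carries the ether oxygen of the nitrobenzyl group. One bond forms, C5-C4. In the product C5 bears the methyl group, and C3 is drawn as the radical carbon. As drawn, C5-C3 and C1-C5 each drop to a single bond.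

The forecaster expected an exothermic step that should need a real electronic barrier. It reasoned that the ring would lose its aromatic stabilisation and begin to pyramidalise at C5. The forecaster took methyl addition to a simple benzene ring as its reference. It expected the unpaired electron to develop at C3 and delocalise into the fused ring system. The forecaster mistakenly reasoned that the pyranone double bond and the lactone carbonyl would extend the conjugation (they are only cross-conjugated with the radical, through a carbon meta to C5), and on that premise it judged that they should lower the electronic barrier a little. The forecaster reasoned that two species combining into one would pay an entropic penalty in free energy, and it added that penalty to its electronic estimate. The forecaster expected an early transition state because the step should be exothermic. It concluded that C5-C4 should remain long there.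

Now the energies. Before any of them comes the setting: gas-phase free energy (Grimme's treatment of low modes, 298 K, 1 atm), with barriers measured from the separated molecules. Both geometries and energies were computed with the neural network potential OrbMol v2.

The two sides of the step come out with a reaction energy of -3.5 kcal/mol between the separated, relaxed molecules of both sides. The climb between them is computed as a barrier that comes to 18.8 kcal/mol. The blind forecast of 17.0 kcal/mol for the barrier lay 1.8 kcal/mol too low. The path started from a single starting conformer.

Next, the geometry, with the two ring bonds. The computation returns a C5-C3 separation of 1.37 Å at the reactant end of the path and a C1-C5 distance of 1.40 Å at the path's start. The saddle point shows C5-C3 measuring 1.40 Å in the transition structure and a C1-C5 distance of 1.42 Å at the saddle. The product side has C5-C3 of length 1.50 Å at the end of the path and a C1-C5 distance of 1.50 Å at the end of the path.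

The bond that forms is C5-C4, and the optimised structures give C5-C4 at 1.54 Å at the end of the path and a C5-C4 distance of 2.18 Å at the saddle. The guess of 2.27 Å for C5-C4 was 0.09 Å too long. The potential was trained to match ωB97M-V in def2-TZVPD. To match DFT on similar steps, the energy of the separated reactants was raised by four tenths of a kcal/mol.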